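`C=C/[CH:4]=[N+:5](\C)[CH2-:9].CO[CH:2]=[CH2:1]`

One group changes between these two reactions, and that is all: the group on C2 of the alkene. In one member C2 carries a methoxy group, in `C=COC`; in the other it carries a cyanomethyl group, in `C=CCC#N`. Both alkenes meet the same dipole, `C=C/[CH:4]=[N+:5](\C)[CH2-:9]`. Take the methoxy reaction as drawn, with its labels: `C=C/[CH:4]=[N+:5](\C)[CH2-:9].CO[CH:2]=[CH2:1]>>C=C[C@@H:4]1[N:5](C)[CH2:9][CH2:1][C@H:2]1OC`. What can you read off it? Two bonds form, C4-C2 and C9-C1, and a ring of five atoms closes, made of C4, N5, C9, C1 and C2. Where does the varied group stand? Right on C2, an atom that gains a bond. So the change sits at a reacting atom itself, and the questions come at once. What does it do to the barrier? What happens to the length of each new bond at the transition state? What happens to the charges on the reacting atoms? And where does each reaction end?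

Begin with the barrier. The setting, unless another is named: electronic energy, ωB97M-V/def2-TZVP//B3LYP-D3(BJ)/def2-SVP, the gas phase, with a barrier measured from the separated molecules. In the calculation, from the methoxy member to the cyanomethyl member the barrier in electronic energy above the separated molecules at ωB97M-V/def2-TZVP//B3LYP-D3(BJ)/def2-SVP in the gas phase goes down by 9.1 kcal/mol, from 5.0 kcal/mol to -4.1 kcal/mol.

Now the transition states, and you need one convention for them: by bond order is meant the Wiberg bond order in the IAO basis, by charge the IAO charge, at B3LYP-D3(BJ)/def2-SVP. Where does each one stand on the path? The transition state is early in both members. The group stands on C2. The bond to ask about now is C4-C2. How long is it at each saddle point? C4-C2 at the transition state of the cyanomethyl member, 2.55 Å, is longer than that bond at the transition state of the methoxy member, 2.46 Å. Then comes the other new bond, at the unsubstituted alkene carbon: C9-C1 at the transition state of the cyanomethyl member, 2.36 Å, is longer than that bond at the transition state of the methoxy member, 2.27 Å. How do the two bonds compare inside one member? C4-C2 at the transition state of the methoxy member, 2.46 Å, is longer than C9-C1, 2.27 Å, and C4-C2 at the transition state of the cyanomethyl member, 2.55 Å, is longer than C9-C1, 2.36 Å.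

Look next at the carbon that carries the group. What charge does C2 hold? The charge on C2 at the transition state of the methoxy member, 0.03 e, is more positive than that at the transition state of the cyanomethyl member, -0.17 e. And its neighbour C1? The charge on C1 at the transition state of the cyanomethyl member, -0.31 e, is more positive than that at the transition state of the methoxy member, -0.37 e. What about C4 and C9, the carbons of the dipole that take the new bonds? The two members are about the same in the charge on C4 and the charge on C9, all at the transition state.

Where does each reaction end? Computed over the whole step, the reaction energy in electronic energy between the separate, relaxed molecules of the two sides at ωB97M-V/def2-TZVP//B3LYP-D3(BJ)/def2-SVP in the gas phase for the cyanomethyl member, -72.2 kcal/mol, is lower than that for the methoxy member, -65.9 kcal/mol. A second pair of barriers comes from the calculation: the barrier in electronic energy above the separated molecules at B3LYP-D3(BJ)/def2-SVP in the gas phase for the cyanomethyl member, -6.9 kcal/mol, is lower than that for the methoxy member, 2.1 kcal/mol.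

Does the C9-C1 distance at the transition state go along with the barrier here?

In this pair the lower barrier in electronic energy above the separated molecules at ωB97M-V/def2-TZVP//B3LYP-D3(BJ)/def2-SVP in the gas phase goes with the longer C9-C1 distance at the transition state.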